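In `CCC(=O)[C:2]1=[C:3](OC)[CH2:9][C:1](=O)[O:8][CH2:7]1`, the ring carbon C2 carries a propanoyl group, and C3, joined to C2 by the one carbon-carbon double bond of the ring, carries a methoxy group. Next to C3 stands the methylene carbon C9, which links it to the carbonyl carbon C1 of the cyclic ester. Next to C2 stands a second methylene carbon, C7, which is bonded to the ring oxygen O8. Read in sequence, the ring has six atoms: C2, C3, C9, C1, O8 and C7. C1 thus holds two oxygens, the ring oxygen O8 and a carbonyl oxygen outside the ring. The step as drawn is `CCC(=O)[C:2]1=[C:3](OC)[CH2:9][C:1](=O)[O:8][CH2:7]1>>CCC(=O)[C:2]([C:3](OC)=[CH2:9])=[CH2:7].O=[C:1]=[O:8]`. Two ring bonds are lost: C9-C1 breaks and C7-O8 breaks. These two bonds lie on either side of O8-C1, so C1 leaves with both of its oxygens, and O8-C1 rises to a double bond in `O=C=O`. The four carbons left behind, C7, C2, C3 and C9, remain a connected chain. Along this chain, C9-C3 rises to a double bond, C2-C7 rises to a double bond, and C3-C2 drops to a single bond. The product of the chain is the diene `[CH2:9]=[C:3](OC)[C:2](=[CH2:7])C(=O)CC`, with the propanoyl group still on C2 and the methoxy group still on C3. C7 and C9 each keep their two hydrogens and become the methylene ends of the diene. No hydrogen moves in this step, and all three species are neutral as drawn. How high is the barrier to this loss of carbon dioxide?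

Energies are electronic, at B3LYP-D3(BJ)/def2-SVP; the barrier is counted from the minimum at the reactant end of the path; each number in a solvent rests on single points at the gas-phase geometries and is set against the gas phase; 0.5 kcal/mol or less counts as about the same. For this step, the calculation gives a barrier of 34.1 kcal/mol in the gas phase. For acetonitrile, the conductor-like model lowers the barrier by 2.4 kcal/mol; SMD lowers it by 1.4 kcal/mol. For toluene, the conductor-like model lowers the barrier by 1.3 kcal/mol; SMD lowers it by 0.3 kcal/mol: the second counts as about the same as in the gas phase. Acetonitrile leaves the barrier 1.1 kcal/mol below where toluene leaves it, both in the conductor-like model. By charge is meant the IAO charge. The labelled atoms are the six ring atoms as drawn, C1, C2, C3, C7, O8 and C9, and the bonds that change at them are C9-C1 and C7-O8, which break, C9-C3, C2-C7 and O8-C1, which rise to double bonds, and C3-C2, which drops to a single bond. The labelled atoms bear 0.25 e more charge, whatever its sign, at the transition state than at the reactant end of the path. Take 100 steps computed alike whose labelled atoms bear over 0.10 e more charge, signs aside, at the transition state: acetonitrile in the conductor-like model lowers the barrier in 64 of them, leaves it about the same in 20 and raises it in 16; this step is among the 64 with the lower barrier; in SMD acetonitrile lowers this step's barrier.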